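`CO[C@@H:4]1[C:7](=O)[CH:6]=[C:9]1C(F)F`

I start with what is drawn. The ring has four atoms: C4, C7, C6 and C9. C4 is the saturated carbon. It carries a methoxy group and one hydrogen, and it is bonded to C7 and C9. C7 is the carbonyl carbon, and its ring neighbours are C4 and C6. C6 carries one hydrogen and is double-bonded to C9. C9 carries the difluoromethyl group and closes the ring back to C4. So the two substituents stand on neighbouring ring atoms, C4 and C9, and the carbonyl carbon lies across the ring from C9.

Here is the step as drawn: `CO[C@@H:4]1[C:7](=O)[CH:6]=[C:9]1C(F)F>>CO/[CH:4]=[C:9](/C(F)F)[CH:6]=[C:7]=O`.

As drawn, from left to right, this step is an electrocyclic ring opening of a cyclobutenone to a vinylketene.

Now I read the changes off the two sides. C7-C4 breaks. It is the one bond that breaks, and no new bond forms between atoms that were apart. Three bonds change in order instead. C7-C6 rises to a double bond. C9-C4 rises to a double bond. C6-C9 drops to a single bond. The open chain has the methoxy group on C4, at one terminus, and the difluoromethyl group on C9. C7 keeps its oxygen and becomes the ketene carbon.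

What should this cost, and how should it run? Before any number, I set out what a forecaster expected from the structures alone. The forecaster reasoned that the breaking of C7-C4 and the shifting of the double bonds would happen together. It expected one transition state, with no intermediate and no second hump. The path should therefore run in one stage. The forecaster thought the methoxy group on C4 mattered most. It reasoned that the oxygen would feed electron density into the developing pi system. That should lower the barrier below that of a typical cyclobutenone opening. A smaller effect was expected from the difluoromethyl group on C9. The transition state should be central, with C7-C4 stretched and the new double bonds still incomplete.

Now I turn to the calculation. The level is B3LYP-D3(BJ)/def2-SVP in the gas phase and the energies are given in electronic energy, unless something else is named; a barrier is counted from the minimum at the reactant end of the path. By bond order is meant the Wiberg bond order in the IAO basis.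

I fix my eye on C7-C4, the bond that breaks. At each stop I read its length and its order. My first stop lies close to the reactant end of the stretch.

3% into the stretch of the path in which the bonds change, the electronic energy at B3LYP-D3(BJ)/def2-SVP in the gas phase stands at 13.1 kcal/mol above the minimum at the reactant end of the path; C7-C4 is 1.68 Å long (bond order 0.84).

Next question: where on the path is the top?

The transition state lies at 55% of the stretch of the path in which the bonds change. As to its position, the blind forecast that the transition state would be central holds: judged by how far the bond changes have come, the transition state is central.

How high is that top? The calculation puts the climb at a barrier in electronic energy above the minimum at the reactant end of the path at B3LYP-D3(BJ)/def2-SVP in the gas phase that comes to 33.4 kcal/mol. Beside it stands a barrier in electronic energy above the minimum at the reactant end of the path at ωB97M-V/def2-TZVP//B3LYP-D3(BJ)/def2-SVP in the gas phase that comes to 36.3 kcal/mol. The blind forecast of 24.0 kcal/mol for the barrier in electronic energy above the minimum at the reactant end of the path at B3LYP-D3(BJ)/def2-SVP in the gas phase came out 9.4 kcal/mol too low.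

Now I cross to the far side of the top. The bond to read is still the same one. My last stop lies close to the far end of the stretch.

93% into the stretch of the path in which the bonds change, the electronic energy at B3LYP-D3(BJ)/def2-SVP in the gas phase stands at 21.5 kcal/mol above the minimum at the reactant end of the path; C7-C4 is 2.45 Å long (bond order 0.12). At 93% of that stretch the path is not yet at its end: the energy there lies 34.5 kcal/mol above the minimum at the product end of the path. The step shows a reaction energy of -13.0 kcal/mol in electronic energy between the minima at the two ends of the path at B3LYP-D3(BJ)/def2-SVP in the gas phase. The blind forecast that the path would run in one stage holds: along the path the bonds change in one stage.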